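What sits on and next to the reacting atoms in `N1(C)S(=O)(=O)c2c(scc2)C(O)=C1C(N(C[CH:5]=[CH2:8])c1[c:2]c(nc(n1)C)C)=O>>CN1S(=O)(=O)c2c(scc2)C(O)=C1C(=O)N1C[CH:5][CH2:8][c:2]2c(nc(nc21)C)C`? C2 is a carbon of a pyrimidine ring. It carries no substituent, only the unpaired electron. One of its ring neighbours bears a methyl group, and the other bears the amide nitrogen. That nitrogen holds two further groups: a carbonyl group, attached to a bicyclic unit with a thiophene ring and a sulfonyl group, and an allyl group. In the allyl group a methylene carbon is joined to C5, and C5 is double-bonded to the terminal carbon C8.

What has to change? The bond C8-C2 forms, and C8-C5 falls to a single bond. In the product, the unpaired electron stands on C5. In kind, the step is a closure of a six-membered ring by an aryl radical at an allyl group.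

The drawing settles which atoms are joined, and it gives neither a distance nor an energy. So each of these has to be asked for. How far apart are C8 and C2 in the transition state? How long is C8-C5 there, against the same bond in the reactant? The computation shows a C8-C2 length of 2.32 Å in the transition structure and a C8-C5 distance of 1.35 Å at the saddle point. Against these stands a C8-C5 distance of 1.32 Å at the path's reactant end. Closure of the ring brings a C8-C2 distance of 1.51 Å at the end of the path and a C8-C5 distance of 1.49 Å at the end of the path.

That leaves the energies: how large is the barrier, and where does the step finish? For these, barriers count from the reactant-side minimum, in gas-phase free energy (low modes after Grimme, at 298 K and 1 atm). Both geometries and energies were obtained with OrbMol v2 (a neural network potential). The ring closure has a 5.0 kcal/mol barrier. The step comes out with a reaction energy that comes to -39.5 kcal/mol between the minima at either end. The path was followed from a single starting conformer. The potential mimics ωB97M-V with def2-TZVPD.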